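I start with `C=C[NH:3][O:6][CH3:7]`. N3 carries a vinyl group, one hydrogen and O6. O6 carries the methyl carbon C7. Nothing else sits on the reacting atoms.

Now the product, `C=C[N@H+:3]([O-:6])[CH3:7]`. C7 is bonded to N3. O6 keeps its bond to N3 and bears a formal negative charge; N3 has four substituents and a formal positive charge. The vinyl group and the hydrogen on N3 stay where they were.

So I commit to the bond changes. C7-O6 breaks. C7-N3 forms. The methyl group moves from oxygen to the neighbouring nitrogen, and a neutral molecule turns into one drawn with separated formal charges.

What does this cost? How high is the saddle point above the reactant minimum, and where does the product minimum lie? And how does the number depend on the level named beside it?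

I need a convention before any energy: what follows is electronic energy at B3LYP-D3(BJ)/def2-SVP in the gas phase wherever nothing else is named, with each barrier counted from the minimum at the reactant end of the path. The saddle point and both minima were optimised there, and every other level is a single point on those geometries.

For the climb at the geometry's own level I get a 76.7 kcal/mol barrier in electronic energy above the minimum at the reactant end of the path at B3LYP-D3(BJ)/def2-SVP in the gas phase. Across the step the calculation finds a reaction energy of 23.1 kcal/mol in electronic energy between the minima at the two ends of the path at B3LYP-D3(BJ)/def2-SVP in the gas phase.

Next I take away the dispersion term. The saddle point then stands at a 77.4 kcal/mol barrier in electronic energy above the minimum at the reactant end of the path at B3LYP/def2-SVP//B3LYP-D3(BJ)/def2-SVP in the gas phase. The two minima are separated by a reaction energy of 24.1 kcal/mol in electronic energy between the minima at the two ends of the path at B3LYP/def2-SVP//B3LYP-D3(BJ)/def2-SVP in the gas phase. As for the term itself, at B3LYP-D3(BJ)/def2-SVP, in electronic energy, the D3(BJ) dispersion term moves the barrier, counted from the minimum at the reactant end of the path, by 0.7 kcal/mol, which counts as about the same.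

Now the remaining level. The methyl shift comes with a 77.3 kcal/mol barrier in electronic energy above the minimum at the reactant end of the path at M06-2X/def2-TZVP//B3LYP-D3(BJ)/def2-SVP in the gas phase. Its end points give a reaction energy of 18.6 kcal/mol in electronic energy between the minima at the two ends of the path at M06-2X/def2-TZVP//B3LYP-D3(BJ)/def2-SVP in the gas phase. Set against the geometry's own level, going from B3LYP-D3(BJ)/def2-SVP to M06-2X/def2-TZVP//B3LYP-D3(BJ)/def2-SVP, in electronic energy in the gas phase, moves the barrier, counted from the minimum at the reactant end of the path, by 0.6 kcal/mol, which counts as about the same.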